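Drawing first, before anything else: `CC[C:2]1=[CH:4][CH:6]=[CH:1]C1.FC(F)C[CH:3]=[O:7]>>CC[C@@:2]12C[C@@H:1]([CH:6]=[CH:4]1)[C@H:3](CC(F)F)[O:7]2`. C2 carries the ethyl group and is one end of the diene in the five-membered ring. C1 is the other end of the diene and carries only hydrogen, and a ring methylene joins C1 to C2. C3 is the aldehyde carbon, double-bonded to O7, and its chain runs through a methylene to the difluoromethyl group. C1-C3 and C2-O7 form. C3-O7 drops to a single bond, C1-C6 and C4-C2 drop to single bonds, and C6-C4 rises to a double bond.

The step drawn here, read from left to right, is a hetero-Diels-Alder reaction of a diene with a heterodienophile.

The reacting atoms form a ring of six atoms at the transition state, on an exo path.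

What would one expect from these structures alone? The forecaster reasoned that the aldehyde carried no conjugating acceptor. It thought the difluoromethyl group sat too far from the carbonyl to help more than a little. It reasoned that the ring locked the diene in its reactive form. It concluded that a carbonyl with so little activation would still demand a real climb. The forecaster reasoned that two new single bonds would replace a carbon-carbon pi bond and the strong carbonyl pi bond. It expected a clearly downhill step, though less so than an all-carbon case.

From here on, the level is ωB97M-V/def2-TZVP//B3LYP-D3(BJ)/def2-SVP in the gas phase, the energies are given in electronic energy and a barrier is counted from the separated molecules, unless something else is named. The calculation gives a 16.2 kcal/mol barrier above the separated molecules, in electronic energy at ωB97M-V/def2-TZVP//B3LYP-D3(BJ)/def2-SVP in the gas phase. The blind forecast of 24.0 kcal/mol for the barrier in electronic energy above the separated molecules at ωB97M-V/def2-TZVP//B3LYP-D3(BJ)/def2-SVP in the gas phase proved 7.8 kcal/mol too high.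

Now the same saddle point, one kind of energy at a time. Next on the ladder comes an 18.5 kcal/mol barrier above the separated molecules, in electronic energy with zero-point energy at ωB97M-V/def2-TZVP//B3LYP-D3(BJ)/def2-SVP in the gas phase. The enthalpy of activation is the heat content of the saddle point minus that of the starting molecules, with vibrational and thermal terms on top of the electronic energy. The third rung is a 17.7 kcal/mol barrier above the separated molecules, in enthalpy at ωB97M-V/def2-TZVP//B3LYP-D3(BJ)/def2-SVP in the gas phase. The fourth rung is a 31.5 kcal/mol barrier above the separated molecules, in free energy (harmonic, 1 atm) at ωB97M-V/def2-TZVP//B3LYP-D3(BJ)/def2-SVP in the gas phase. Reworking the low modes brings a 32.3 kcal/mol barrier above the separated molecules, in free energy (low modes after Grimme, 1 atm) at ωB97M-V/def2-TZVP//B3LYP-D3(BJ)/def2-SVP in the gas phase. The standard state is the remaining change, and the harmonic count there stands at a 29.6 kcal/mol barrier above the separated molecules, in free energy (harmonic, 1 M) at ωB97M-V/def2-TZVP//B3LYP-D3(BJ)/def2-SVP in the gas phase. Its low-mode partner stands at a 30.5 kcal/mol barrier above the separated molecules, in free energy (low modes after Grimme, 1 M) at ωB97M-V/def2-TZVP//B3LYP-D3(BJ)/def2-SVP in the gas phase.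

So far every count has started from the separated molecules. The other zero is the complex, and from there the saddle point stands at a 22.2 kcal/mol barrier above the complex of the two partners, in electronic energy at ωB97M-V/def2-TZVP//B3LYP-D3(BJ)/def2-SVP in the gas phase. The matching count for the standard state of the last paragraph is a 26.9 kcal/mol barrier above the complex of the two partners, in free energy (harmonic, 1 M) at ωB97M-V/def2-TZVP//B3LYP-D3(BJ)/def2-SVP in the gas phase. Counted from the complex of the two partners the barrier in electronic energy at B3LYP-D3(BJ)/def2-SVP in the gas phase is 8.1 kcal/mol higher than counted from the separated molecules. The depth of the complex is no sharp number here: in a double-zeta basis close partners borrow each other's basis functions, and that lowers both the complex and the transition state by a few kcal/mol against the separated molecules.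

Last, where the step leads. The path ends with a reaction energy that comes to -10.5 kcal/mol between the minima at the two ends of the path, in electronic energy at ωB97M-V/def2-TZVP//B3LYP-D3(BJ)/def2-SVP in the gas phase. The geometry method shows a reaction energy that comes to -5.4 kcal/mol between the minima at the two ends of the path, in electronic energy at B3LYP-D3(BJ)/def2-SVP in the gas phase. The two sides show a reaction energy that comes to -16.6 kcal/mol between the separate, relaxed molecules of the two sides, in electronic energy at ωB97M-V/def2-TZVP//B3LYP-D3(BJ)/def2-SVP in the gas phase. The blind forecast of -12.0 kcal/mol for the reaction energy in electronic energy between the separate, relaxed molecules of the two sides at ωB97M-V/def2-TZVP//B3LYP-D3(BJ)/def2-SVP in the gas phase proved 4.6 kcal/mol too high.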